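`O=[C:8]([N:7]=[N+:2]=[N-:3])[c:6]1ccoc1`

C6-N7 has to be made, and C6-C8 and N7-N2 have to be broken, in `O=[C:8]([N:7]=[N+:2]=[N-:3])[c:6]1ccoc1>>[N:3]#[N:2].O=[C:8]=[N:7][c:6]1ccoc1`. The step drawn here, read from left to right, is a Curtius rearrangement.

What is the reactant? It is a single molecule, an acyl azide built on a furan ring. The five-membered ring holds four carbons and one oxygen, and C6 is one of those carbons. C6 carries no hydrogen: it is bonded to two ring carbons and to C8. One ring carbon stands between C6 and the ring oxygen on one side, and two stand between them on the other.

What sits at C8? Three atoms and no hydrogen: the carbonyl oxygen by a double bond, and C6 and N7 by single bonds.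

What does the nitrogen chain look like? N7, N2 and N3 form an unbranched chain, drawn with two double bonds. N2 bears a formal plus charge and N3 a formal minus charge. N7 bears no formal charge, and its two neighbours are C8 and N2.

What comes out? One molecule gives two. N2 and N3 leave as dinitrogen: N7-N2 breaks, and N2-N3 rises to a triple bond. The other product is an isocyanate. C6-C8 breaks and C6-N7 forms, and the furan ring now bears nitrogen at C6. C8-N7 rises to a double bond, and C8 now bears two double bonds, one to N7 and one to its oxygen. Neither product carries a formal charge.

Gas phase, electronic energies, barriers from the reactant at its lowest located minimum; the geometries come from B3LYP-D3(BJ)/def2-SVP.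

This step's barrier is 40.7 kcal/mol at B3LYP-D3(BJ)/def2-SVP and 34.5 kcal/mol at B3LYP-D3(BJ)/def2-TZVP: it moves by -6.2 kcal/mol.

Among the 203 steps of its class computed alike the median move is -5.7 kcal/mol; between -6.8 kcal/mol and -5.2 kcal/mol lie eight of ten: this step lies inside that span.

In eight of ten or more of these steps the class's median, added to the barrier at B3LYP-D3(BJ)/def2-SVP, gave the barrier at B3LYP-D3(BJ)/def2-TZVP to within 1.1 kcal/mol: on a next step of the class computed alike allow for that much.

On this step itself 40.7 kcal/mol with the median added gives 35.0 kcal/mol, 0.5 kcal/mol from the 34.5 kcal/mol at B3LYP-D3(BJ)/def2-TZVP: within that allowance.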